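Read the groups off the drawing: `Br[C:5]([CH:8]=[C:4]=[O:6])=[O:7].C[C:9](C(F)(F)F)=[O:2]>>C[C@:9]1(C(F)(F)F)[O:7][C:5](Br)=[CH:8][C:4](=[O:6])[O:2]1`. The molecule on the left is a chain of three carbons with an acid bromide at one end and a ketene at the other. C5 carries the bromine and a double bond to O7. Next to it stands C8, which carries one hydrogen and a double bond to C4. C4 is the ketene carbon, with another double bond, to O6. The other molecule is a ketone. Its carbonyl carbon, C9, carries a methyl group and a trifluoromethyl group, and its oxygen is O2.

On the right of the arrow all atoms of both molecules are still there, the bromine included, now in a single molecule. Its six-membered ring holds four carbons and two oxygens. Walk round it: C9, O7, C5, C8, C4, O2, and back to C9. Two bonds are new, and no bond is drawn as broken. O7-C9 forms, so the oxygen of the acid bromide ends up on the ketone carbon. C4-O2 forms, so the ketone oxygen ends up on the ketene carbon. The rest is a shift of double bonds around the ring. C5-C8 rises to a double bond, and the bromine stays on C5, now a ring alkene carbon. O7-C5 drops to a single bond, C8-C4 drops to a single bond, and C9-O2 drops to a single bond. C4 is drawn with a double bond to O6 on both sides of the arrow. C9 ends with four different neighbours, the methyl group, the trifluoromethyl group, O7 and O2, and the product is drawn as one stereocentre at that carbon. What remains for a chemist is how high the barrier of this step stands.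

Each number in a solvent rests on single points at the gas-phase geometries, in electronic energy at B3LYP-D3(BJ)/def2-SVP, and is set against the gas phase; the barrier is counted from the complex of the two partners; up to 0.5 kcal/mol counts as about the same. The calculation finds a barrier of 9.5 kcal/mol in the gas phase. For acetonitrile, the conductor-like model raises the barrier by 0.8 kcal/mol; SMD raises it by 0.5 kcal/mol: the second counts as about the same as in the gas phase. For toluene, the conductor-like model raises the barrier by 0.5 kcal/mol; SMD raises it by 0.4 kcal/mol: both count as about the same as in the gas phase. Acetonitrile and toluene leave the barrier 0.3 kcal/mol apart, which counts as about the same, both in the conductor-like model. By charge is meant the IAO charge. The labelled atoms are C4, C5, C8, C9, O2, O6 and O7 as drawn: O7-C9 and C4-O2 form, C5-C8 rises to a double bond, and O7-C5, C8-C4 and C9-O2 drop to single bonds. At the transition state the labelled atoms bear about as much charge, signs aside, as at the reactant end of the path: within 0.10 e. Of every 100 of the 8,461 steps computed alike whose labelled atoms bear about as much charge, signs aside, at the transition state, within 0.10 e, acetonitrile in the conductor-like model lowers the barrier in 54, leaves it about the same in 33 and raises it in 13: this step is one of the 13 with the higher barrier; in SMD acetonitrile leaves this step's barrier about the same.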